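Which bonds have to be made and broken, label by label, in `C/[N:5]=[N+:6](\C)[N-:3]C.C[CH:4]=[CH2:2]>>C[N:5]1[N:6](C)[N:3](C)[C@H:4](C)[CH2:2]1`? As drawn, from left to right, this step is a 1,3-dipolar cycloaddition of an azimine to an alkene.

The azimine, `C/[N:5]=[N+:6](\C)[N-:3]C`, is a chain of three nitrogen atoms, N5, N6 and N3, and each of them carries one methyl group. N5 is joined to N6 by a double bond, and N6 is joined to N3 by a single bond. The formal positive charge stands on the central atom N6, the formal negative charge on the terminal atom N3. The double bond is drawn with its geometry fixed: the methyl group on N5 and the methyl group on N6 lie cis across it. The other partner, `C[CH:4]=[CH2:2]`, is propene. Its double bond joins C2, a methylene end with two hydrogens, to C4, which carries one hydrogen and the methyl group.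

Two bonds form: N5-C2 forms between the terminal nitrogen N5 and the methylene end, and N3-C4 forms between the anionic nitrogen N3 and the methyl-bearing carbon. N5-N6 drops to a single bond, and C2-C4 drops to a single bond. N6-N3 is drawn single on both sides of the arrow. The transition state of this step is exo, and at that saddle point the reacting atoms form a ring of five atoms.

The product, `C[C@@H:4]1[CH2:2][N:5](C)[N:6](C)[N:3]1C`, holds a saturated five-membered ring of three nitrogens and two carbons, closed by the new bonds N5-C2 and N3-C4, and it carries no formal charges. C4 is now a stereocentre, drawn in one configuration.

The geometries come from B3LYP-D3(BJ)/def2-SVP; the barriers, electronic energies in the gas phase, count from the separated molecules. At B3LYP-D3(BJ)/def2-SVP this step's barrier is 16.5 kcal/mol, at B3LYP-D3(BJ)/def2-TZVP 20.9 kcal/mol: a move by +4.4 kcal/mol. Of its class 162 steps are computed alike: for them that move has a median of +6.4 kcal/mol, and eight of ten lie between +4.5 kcal/mol and +7.8 kcal/mol: this step lies under the lower end of that span. The barrier at B3LYP-D3(BJ)/def2-SVP with the class's median added came within 1.9 kcal/mol of the barrier at B3LYP-D3(BJ)/def2-TZVP in eight of ten or more of these steps: allow for as much on a next step of the class. For this step the sum did not come within the allowance: 22.9 kcal/mol, 2.0 kcal/mol from its barrier at B3LYP-D3(BJ)/def2-TZVP; taken as it is, the barrier at B3LYP-D3(BJ)/def2-SVP misses that at B3LYP-D3(BJ)/def2-TZVP by 4.4 kcal/mol; this step is one of the 162 steps counted.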